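I start with what the forecaster had in hand. It saw the two drawn molecules, the list of bonds that change, the method and the medium. It saw no energy, no length, no bond order. I begin from the same place.

I name the players. In the calculation's bookkeeping, partner A is `[CH2:4]=[CH:7][C:9](=[CH2:3])F`, which bears C3, C4, C7 and C9, and partner B is `[CH2:5]=[C:2](C)[N+](=O)[O-]`, which bears C2 and C5. Partner A has four carbons in a row, C3, C9, C7 and C4, with a fluorine on C9. Partner B has a double bond between C5 and C2, and C2 bears both a methyl group and a nitro group. C5 is a plain methylene end.

Now the bonds. C4-C5 forms. C3-C2 forms. That closes a ring of six carbons in the product. C7-C9 rises to a double bond. C4-C7 drops to a single bond. C9-C3 drops to a single bond. C5-C2 drops to a single bond. The whole change is `F[C:9]([CH:7]=[CH2:4])=[CH2:3].C[C:2]([N+](=O)[O-])=[CH2:5]>>C[C@:2]1([N+](=O)[O-])[CH2:3][C:9](F)=[CH:7][CH2:4][CH2:5]1`.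

Next, the forecaster's line of thought. The forecaster reasoned that the nitro group would make partner B hungry for electrons. It reasoned that the fluorine would leave partner A close to an ordinary four-carbon partner. The forecaster concluded that the barrier should therefore be neither small nor large. It thought that bringing two molecules into one would add an entropic cost on top of the electronic climb. On the two new bonds, the forecaster argued that C4-C5 should join the most accessible carbons and would be the tighter contact. It expected C3-C2 to stay much longer, since C2 carries two substituents and the forecaster judged the electronic pairing there a poor one. The forecaster inferred that the saddle point should lie early, since it pictured one bond partly made and the other scarcely started.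

I commit to that and move on to the optimised saddle point. The reacting atoms form a ring of six atoms there, and the approach is endo. I ask for the contact between the two methylene ends. The structure has C4-C5 measuring 2.10 Å at the transition state. On that distance, the forecast of 2.12 Å for C4-C5 came out 0.02 Å too long, which counts as a hit. Then the contact at the substituted carbon. Here I find C3-C2 measuring 2.47 Å. The forecast of 2.72 Å for C3-C2 came out 0.25 Å too long.

How far along is the bonding? A convention is needed for that: bond orders are Wiberg bond orders in the IAO basis and charges are IAO charges, at B3LYP-D3(BJ)/def2-SVP. By this count, C4-C5 has covered 43% of the way to its product bond order at the transition state, and C3-C2 has covered 24% of the way to its product bond order. Averaged, the two forming bonds have made 33% of their change in bond order on average. Where that places the saddle point on the path: the blind forecast that the transition state would be early holds: this is an early transition state.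

What remains is the height. I fix the convention: barriers are counted from the separated molecules; unless something else is named they are given in free energy (low modes after Grimme, 1 M), in the gas phase, at ωB97M-V/def2-TZVP//B3LYP-D3(BJ)/def2-SVP. The electronic part can be split between the partners: the 18.7 kcal/mol of electronic energy to distort partner A, the 11.7 kcal/mol of electronic energy to distort partner B and the electronic interaction energy of -18.3 kcal/mol between them add up to the barrier of 12.1 kcal/mol in electronic energy above the separated molecules at B3LYP-D3(BJ)/def2-SVP in the gas phase. The climb that counts for the comparison comes out as a 32.8 kcal/mol barrier in free energy (low modes after Grimme, 1 M) above the separated molecules at ωB97M-V/def2-TZVP//B3LYP-D3(BJ)/def2-SVP in the gas phase. Against this value, the blind forecast of 26.5 kcal/mol for the barrier in free energy (low modes after Grimme, 1 M) above the separated molecules at ωB97M-V/def2-TZVP//B3LYP-D3(BJ)/def2-SVP in the gas phase came out 6.3 kcal/mol too low.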